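Student: When somebody quotes "the barrier" of this ring closure, which number do they mean?

Tutor: Let us begin with the bonds to be made and broken in `CC[C:7](=[O:3])[CH-:9][N+:1]#[C:5]c1ccco1>>CC[c:7]1[o:3][c:5](-c2ccco2)[n:1][cH:9]1`. C5-O3 is the new bond, joining the carbon that carries the furan ring to the carbonyl oxygen. The drawing marks no bond as cut outright, but neighbouring bonds are rewritten. On the left, C7-O3 is drawn double, C9-C7 single and C5-N1 triple; on the right, each of them is a bond of the new ring. The left side also carries a formal plus charge on N1 and a formal minus charge on C9, and the right side carries no formal charges.

As drawn, from left to right, this step is a ring closure of a C-acyl nitrile ylide to an oxazole.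

So what stands open? How high is the saddle point above the reactant? How does that height read in each kind of energy? And where does the step lead?

We need a convention for the answer: energies are given in electronic energy at ωB97M-V/def2-TZVP//B3LYP-D3(BJ)/def2-SVP in the gas phase and a barrier is counted from the reactant at its lowest located minimum, unless something else is named. Bare electronic energy is the starting point, and here the step has a 1.7 kcal/mol barrier above the reactant at its lowest located minimum, in electronic energy at ωB97M-V/def2-TZVP//B3LYP-D3(BJ)/def2-SVP in the gas phase.

Now take the kinds of energy one at a time. With zero-point energy included, the step has a 1.8 kcal/mol barrier above the reactant at its lowest located minimum, in electronic energy with zero-point energy at ωB97M-V/def2-TZVP//B3LYP-D3(BJ)/def2-SVP in the gas phase. Beside that value stands a shift: going from electronic energy to electronic energy with zero-point energy at B3LYP-D3(BJ)/def2-SVP in the gas phase moves the barrier, counted from the reactant at its lowest located minimum, by 0.1 kcal/mol: the two values count as about the same.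

Enthalpy is next, with a 1.2 kcal/mol barrier above the reactant at its lowest located minimum, in enthalpy at ωB97M-V/def2-TZVP//B3LYP-D3(BJ)/def2-SVP in the gas phase. For this kind of energy, going from electronic energy to enthalpy at B3LYP-D3(BJ)/def2-SVP in the gas phase moves the barrier, counted from the reactant at its lowest located minimum, by 0.5 kcal/mol: the two values count as about the same.

Then comes free energy, where the step has a 2.8 kcal/mol barrier above the reactant at its lowest located minimum, in free energy (harmonic, 1 atm) at ωB97M-V/def2-TZVP//B3LYP-D3(BJ)/def2-SVP in the gas phase. On the same comparison, going from electronic energy to free energy (harmonic, 1 atm) at B3LYP-D3(BJ)/def2-SVP in the gas phase raises the barrier, counted from the reactant at its lowest located minimum, by 1.1 kcal/mol.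

The treatment of low modes after Grimme places each vibration's entropy between that of a harmonic oscillator and that of a free rotor, the softer the vibration the closer to the rotor, while zero-point energy and enthalpy stay harmonic. Treated this way, the step has a 2.5 kcal/mol barrier above the reactant at its lowest located minimum, in free energy (low modes after Grimme, 1 atm) at ωB97M-V/def2-TZVP//B3LYP-D3(BJ)/def2-SVP in the gas phase. Here too there is a shift to place: going from electronic energy to free energy (low modes after Grimme, 1 atm) at B3LYP-D3(BJ)/def2-SVP in the gas phase moves the barrier, counted from the reactant at its lowest located minimum, by 0.8 kcal/mol: the two values count as about the same.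

The standard state is the last thing to vary. The harmonic treatment now gives a 2.8 kcal/mol barrier above the reactant at its lowest located minimum, in free energy (harmonic, 1 M) at ωB97M-V/def2-TZVP//B3LYP-D3(BJ)/def2-SVP in the gas phase. The low-mode treatment gives a 2.5 kcal/mol barrier above the reactant at its lowest located minimum, in free energy (low modes after Grimme, 1 M) at ωB97M-V/def2-TZVP//B3LYP-D3(BJ)/def2-SVP in the gas phase.

And where does the step lead? The ring closure has a reaction energy of -37.8 kcal/mol between the minima at the two ends of the path, in electronic energy at B3LYP-D3(BJ)/def2-SVP in the gas phase. It also has a reaction energy of -46.3 kcal/mol between the minima at the two ends of the path, in electronic energy at ωB97M-V/def2-TZVP//B3LYP-D3(BJ)/def2-SVP in the gas phase.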